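`O=C(C(F)(F)F)[C:2]1=[C:5](C(F)(F)F)[C@H:3]2CC[C@@H:4]1[C:7]2=[O:9]`

When C7 leaves this ring, do C3-C7 and C4-C7 go at one pace? I start with the step as drawn: `O=C(C(F)(F)F)[C:2]1=[C:5](C(F)(F)F)[C@H:3]2CC[C@@H:4]1[C:7]2=[O:9]>>[O+:9]#[C-:7].O=C(C(F)(F)F)[C:2]1=[CH:4]CC[CH:3]=[C:5]1C(F)(F)F`. As drawn, from left to right, this step is a cheletropic loss of carbon monoxide from a cyclic ketone to a diene.

I read the structures now. C7 is a carbonyl carbon, double-bonded to O9, and it bridges C3 and C4. Each of C3 and C4 carries one hydrogen. Two methylene groups link them on one side. On the other side stand C2 and C5, joined by the drawn double bond. C2 is bonded to C4 and carries the trifluoroacetyl group. C5 is bonded to C3 and carries the trifluoromethyl group. The two ends of the bridge have different neighbours.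

Now the bookkeeping. Two bonds break: C4-C7 and C3-C7. No new bond between separate atoms forms. C4-C2 rises to a double bond. C5-C3 rises to a double bond. C2-C5 drops to a single bond. C7 departs with O9, and C7-O9 rises to a triple bond.

So my questions are fixed. How far has each breaking bond gone at the transition state? Does the path stop anywhere? How high is the climb?

I need a gauge for the bonds. The bond orders are of Wiberg's kind, in the IAO basis and the charges are IAO charges, at B3LYP-D3(BJ)/def2-SVP.

I begin with the reactant, which has C4-C7 measuring 1.55 Å at the reactant end of the path and C3-C7 measuring 1.55 Å. The optimised saddle structure has 1.93 Å for C4-C7 and 2.35 Å for C3-C7 at the transition state. I check that against the bond orders: the bond order of C3-C7 at the transition state, 0.25, is smaller than that of C4-C7, 0.49. In terms of progress, C3-C7 stands at 72% of its change in bond order at the transition state, while C4-C7 stands at 46% of its change in bond order. That settles my opening question. Along the path C4-C7 lags behind C3-C7.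

What about the ring bonds at that point? The calculation finds a bond order of 1.28 for C4-C2 at the transition state, a bond order of 1.50 for C5-C3 and a bond order of 1.27 for C2-C5.

Does the path stop anywhere? Along the path the bonds change in one stage. And where does the saddle lie? The transition state is central.

Now I turn to the energy. What follows is electronic energy with zero-point energy at ωB97M-V/def2-TZVP on geometries from B3LYP-D3(BJ)/def2-SVP in the gas phase, with each barrier counted from the minimum at the reactant end of the path, wherever nothing else is named. The climb comes out as a 32.0 kcal/mol barrier above the minimum at the reactant end of the path, in electronic energy with zero-point energy at ωB97M-V/def2-TZVP//B3LYP-D3(BJ)/def2-SVP in the gas phase. Where does the step end? I close it with a reaction energy that comes to 0.4 kcal/mol between the minima at the two ends of the path, in electronic energy with zero-point energy at ωB97M-V/def2-TZVP//B3LYP-D3(BJ)/def2-SVP in the gas phase.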